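At the reactant end of the path the atoms are bonded as in the two partners, so the careful start is to ask what is joined to what. The reaction as drawn is `CC(C)(C)[C:6]#[N+:3][S-:9].FC(F)(F)[C:8]#[CH:1]>>CC(C)(C)[c:6]1[n:3][s:9][cH:1][c:8]1C(F)(F)F`. As drawn, from left to right, this step is a 1,3-dipolar cycloaddition of a nitrile sulfide to an alkyne.

On the left stands the nitrile sulfide `CC(C)(C)[C:6]#[N+:3][S-:9]`. A tert-butyl group sits on C6, C6 is joined to N3 by a triple bond, and N3 is joined to S9. N3 carries the formal positive charge and S9 the formal negative one. Beside it stands the alkyne `[CH:1]#[C:8]C(F)(F)F`, in which C8 carries the trifluoromethyl group and is triply bonded to C1, and C1 carries the hydrogen.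

On the right of the arrow stands a five-membered ring, `CC(C)(C)[c:6]1[n:3][s:9][cH:1][c:8]1C(F)(F)F`. Around it run C6, N3, S9, C1 and C8, and C8 is joined back to C6. For that ring to exist, two bonds must form: C6-C8 and S9-C1. C6-N3 and C8-C1, triple bonds on the left, are ring bonds on the right. The tert-butyl group stays on C6 and the trifluoromethyl group stays on C8, which places the two groups on neighbouring ring atoms.

The drawing gives the connections and stops there. What has to be known beyond it? How high is the barrier between the two partners and the ring? Where on the path does the transition state stand? Does the path pass through one stage or several? How much energy lies between its two ends? Each of these needs a number, and each number needs its terms. For the energies, the level is B3LYP-D3(BJ)/def2-SVP in the gas phase and the energies are given in electronic energy, unless something else is named; a barrier is counted from the complex of the two partners. For the bonds, the charges are IAO charges and the bond orders are of Wiberg's kind, in the IAO basis.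

The place to begin is the pair of gaps that the ring has to close, between C6 and C8 and between S9 and C1, together with the energy of the system. At 2% of the stretch of the path in which the bonds change the electronic energy at B3LYP-D3(BJ)/def2-SVP in the gas phase is 8.9 kcal/mol above the complex of the two partners, with C6-C8 at 2.85 Å (bond order 0.05), S9-C1 at 2.82 Å (0.11).

Now the height of the pass, which is the number a sceptic wants most. The top of the path is a barrier in electronic energy above the complex of the two partners at B3LYP-D3(BJ)/def2-SVP in the gas phase that comes to 12.6 kcal/mol. A second method belongs right beside it, and there the climb comes out as a barrier in electronic energy above the complex of the two partners at ωB97M-V/def2-TZVP//B3LYP-D3(BJ)/def2-SVP in the gas phase that comes to 15.5 kcal/mol.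

Where does that top stand? The transition state comes at 28% of the stretch of the path in which the bonds change. And how is it to be judged by the bonds? Judged by how far the bond changes have come, the transition state is early. How many stages are there? The path has a single stage. At what place in the stretch does each new bond reach its midpoint? C6-C8 is half changed at 56% of the stretch of the path in which the bonds change, and S9-C1 is half changed at 51% of that stretch.

The two new bonds remain to be inspected at the far side of the stretch. At 99% of the stretch of the path in which the bonds change the electronic energy at B3LYP-D3(BJ)/def2-SVP in the gas phase is 58.9 kcal/mol below the complex of the two partners, with C6-C8 at 1.55 Å (bond order 1.14), S9-C1 at 1.79 Å (1.17). At 99% of that stretch the path is not yet at its end: the energy there lies 16.2 kcal/mol above the minimum at the product end of the path. The step as a whole has a reaction energy of -75.1 kcal/mol in electronic energy between the minima at the two ends of the path at B3LYP-D3(BJ)/def2-SVP in the gas phase.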